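At the reactant end of the path I have two separate molecules, and every bond is still as drawn: the alkyne `Clc1ccccc1C[C:4]#[CH:7]` and boron trichloride `Cl[B:5](Cl)[Cl:6]`. The step I want to read is this one: `Clc1ccccc1C[C:4]#[CH:7].Cl[B:5](Cl)[Cl:6]>>Clc1ccccc1C/[C:4](=[CH:7]/[Cl:6])[B:5](Cl)Cl`. The step drawn here, read from left to right, is a haloboration of an alkyne, boron and the halogen adding to one side over four centres.

Let me go through what the drawing tells me. In the alkyne the triple bond joins C4 and C7. C7 is the terminal carbon and carries one hydrogen. C4 carries a methylene group, and that methylene group leads to a benzene ring with a chlorine on the neighbouring ring carbon. Boron, B5, carries three chlorines, and Cl6 is the one that moves. In the product B5 is bonded to C4, Cl6 is bonded to C7, and the other two chlorines have stayed on boron. So C4-B5 forms, C7-Cl6 forms and B5-Cl6 breaks: two new bonds and one lost, all among the four atoms C4, C7, B5 and Cl6. Between C4 and C7 the drawing goes from a triple bond to a double bond. The ring and its chlorine are drawn alike on both sides.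

That leaves two things open for a chemist who wants to know how this step runs: where the transition state lies on the way from one side to the other, and in what order the three bonds move. Some bookkeeping comes in here. Energies are given in electronic energy at B3LYP-D3(BJ)/def2-SVP in the gas phase and a barrier is counted from the complex of the two partners, unless something else is named. Bond orders are Wiberg bond orders in the IAO basis.

Take C4 and B5, the pair that must join, and C7 with Cl6: in the calculation, once 2% of the stretch of the path in which the bonds change lies behind, the electronic energy at B3LYP-D3(BJ)/def2-SVP in the gas phase has come to 10.1 kcal/mol above the complex of the two partners; C4-B5 measures 2.47 Å (bond order 0.11), C7-Cl6 measures 2.92 Å (0.00), B5-Cl6 measures 1.78 Å (1.13).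

Where does the transition state lie? The transition state comes at 45% of the stretch of the path in which the bonds change. Judged by how far the bond changes have come at the transition state, 43% on average (under 40% early, over 60% late), the transition state is central; the per cent of the stretch says where it lies on the way, which is another measure. The climb up to it comes out as an 18.2 kcal/mol barrier above the complex of the two partners, in electronic energy at B3LYP-D3(BJ)/def2-SVP in the gas phase. Beside it stands a 20.8 kcal/mol barrier above the complex of the two partners, in electronic energy at ωB97M-V/def2-TZVP//B3LYP-D3(BJ)/def2-SVP in the gas phase.

Do the three bonds change together or one after the other? Along the path C7-Cl6 lags behind C4-B5, and along the path C4-B5 changes before B5-Cl6. For the two bonds at Cl6, along the path C7-Cl6 and B5-Cl6 change together. Along the path the bonds change in one stage.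

Where along the stretch does each bond reach the midpoint of its change? C4-B5 reaches half of its change at 30% of the stretch of the path in which the bonds change, C7-Cl6 reaches half of its change at 53% of that stretch, and B5-Cl6 reaches half of its change at 57% of that stretch.

Now look again at C4, B5, C7 and Cl6: here once 99% of the stretch of the path in which the bonds change lies behind, the electronic energy at B3LYP-D3(BJ)/def2-SVP in the gas phase has come to 8.3 kcal/mol below the complex of the two partners; C4-B5 measures 1.55 Å (bond order 0.96), C7-Cl6 measures 1.77 Å (1.01), B5-Cl6 measures 2.77 Å (0.08). The point at 99% of that stretch is not the path's end: its energy stands 5.5 kcal/mol above the minimum at the product end of the path. The step has a reaction energy of -13.8 kcal/mol between the minima at the two ends of the path, in electronic energy at B3LYP-D3(BJ)/def2-SVP in the gas phase.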